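`Fc1ccccc1[C:3]#[N+:4][S-:2].C[CH:7]=[CH2:9]>>C[C@H:7]1[S:2][N:4]=[C:3](c2ccccc2F)[CH2:9]1`

`Fc1ccccc1[C:3]#[N+:4][S-:2].C[Se][CH:7]=[CH2:9]>>C[Se][C@@H:7]1[S:2][N:4]=[C:3](c2ccccc2F)[CH2:9]1`

Read from left to right, both reactions drawn here are of one class: each is a 1,3-dipolar cycloaddition of a nitrile sulfide to an alkene.

The methyl member and the methylseleno member start from the same nitrile sulfide. A phenyl ring, with fluorine on the ring carbon next to its point of attachment, is bonded to C3. C3 is triple-bonded to N4, and N4 is bonded to S2, with a formal plus charge on N4 and a formal minus charge on S2. The partner in each case is an alkene with a double bond between C7 and C9, and C9 is a bare methylene end. Two bonds form in each reaction: C3-C9 joins the nitrile carbon to the methylene end, and S2-C7 joins sulfur to the other alkene carbon. No bond breaks as drawn. C3-N4 drops to a double bond, and C9-C7 drops to a single bond.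

The one change sits on C7, an atom that takes on a new bond. The methyl member has a methyl group there, attached through its carbon; the methylseleno member has a methylseleno group, attached through selenium. Each product holds a five-membered ring. Its atoms run S2, N4, C3, C9, C7, with the fluorinated phenyl ring on C3 and the varied group on C7.

The kind of energy and the level stay the same throughout: electronic energy, at B3LYP-D3(BJ)/def2-SVP; either member's barrier starts from the separated molecules; a gap is called only where it is larger than 1.0 kcal/mol; no structure is optimised anew in the solvent model: the geometries are the gas-phase ones.

In the gas phase one finds a barrier of 5.4 kcal/mol for the methyl member and of 3.9 kcal/mol for the methylseleno member, a gap of 1.5 kcal/mol with the methylseleno member as the lower.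

For the methyl member the barrier in a conductor-like polarizable continuum model of acetonitrile is 7.2 kcal/mol, for the methylseleno member it is 5.7 kcal/mol, a gap of 1.5 kcal/mol with the methylseleno member as the lower.

Between the gas phase and the conductor-like model of acetonitrile the two barriers move by +1.8 kcal/mol (the methyl member) and +1.8 kcal/mol (the methylseleno member): taken as the methylseleno member's barrier less the methyl member's, the gap is -1.5 kcal/mol before the change and after, the same to the tenth.

Taking the counted pairs of the class together, 529 pairs of 374 reactions, a gap moves by 0.6 kcal/mol in the median where a barrier moves by 2.8 kcal/mol (sizes alone), and by 1.2 kcal/mol or less in eight pairs of ten; taken over the 285 pairs whose gap is called in the gas phase: the same order in the conductor-like model of acetonitrile in 236, the other order in 1, too close to call in 48; this pair is one of those counted.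

When a further pair of the class is taken up, carry the gap over from the gas phase to the conductor-like model of acetonitrile unchanged and allow 1.2 kcal/mol, which covers eight cases of ten; a barrier by itself moves by 2.8 kcal/mol in the median, at least twice as far as a gap (0.6 kcal/mol); the 1.2 kcal/mol comes from the spread of the gaps' moves and says nothing of the error of the continuum model.

This pair's own move of the gap, 0.0 kcal/mol, lies within the 1.2 kcal/mol that covers eight cases of ten; the order of the two holds, with the methylseleno member the lower in the gas phase as in the conductor-like model of acetonitrile.

How often such an estimate holds was counted on some computed cases of the class; for further cases it may hold less often.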